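Start with the bonds in this step, `COC(OC)C(=O)[N:9]1[CH:7]=[CH:2][CH2:8]1>>COC(OC)C(=O)/[N:9]=[CH:7]/[CH:2]=[CH2:8]`: N9-C8 breaks, and you will find no new connection between atoms that were apart on the left-hand side. As drawn, from left to right, this step is a ring opening of N-acyl-2-azetines to N-acyl-1-azadienes.

Now read the left-hand structure atom by atom, the way you would at the board. The reactant carries a four-membered ring. You walk it from N9 to C7, on to C2, on to C8 and back to N9. The drawing puts a double bond between C7 and C2, and C8 is the methylene carbon of the ring. Outside the ring, N9 carries a carbonyl carbon, and that carbon carries a further carbon with two methoxy groups. You will see that side chain drawn alike on both sides of the arrow, so you can leave it alone from here on.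

Then turn to the right-hand structure. The ring is gone, and you read an open chain with N9, C7, C2 and C8 in a row. N9-C7 rises to a double bond. C7-C2 drops to a single bond. C2-C8 rises to a double bond. C8 is now a terminal methylene group.

To follow this along the path, you need two conventions. What follows is electronic energy at B3LYP-D3(BJ)/def2-SVP in the gas phase, with each barrier counted from the minimum at the reactant end of the path, wherever nothing else is named. Further, by bond order is meant the Wiberg bond order in the IAO basis, by charge the IAO charge. The path runs in one stage.

Keep your eye on the bond that breaks. Look at N9-C8 here: at 3% of the stretch of the path in which the bonds change, the electronic energy at B3LYP-D3(BJ)/def2-SVP in the gas phase is 11.5 kcal/mol above the minimum at the reactant end of the path, with N9-C8 at 1.62 Å (bond order 0.91). Now stay with N9-C8 and move along the path: at 52% of that stretch the energy is 35.3 kcal/mol, with N9-C8 at 2.01 Å (bond order 0.62). The path goes on beyond the point at 52% of that stretch: the energy there is still 42.7 kcal/mol above the minimum at the product end of the path. The calculation gives a reaction energy that comes to -7.4 kcal/mol between the minima at the two ends of the path, in electronic energy at B3LYP-D3(BJ)/def2-SVP in the gas phase.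

How high is the barrier? The path has a barrier that comes to 35.7 kcal/mol above the minimum at the reactant end of the path, in electronic energy at B3LYP-D3(BJ)/def2-SVP in the gas phase. Beside it stands a barrier that comes to 37.4 kcal/mol above the minimum at the reactant end of the path, in electronic energy at ωB97M-V/def2-TZVP//B3LYP-D3(BJ)/def2-SVP in the gas phase.

Where does the transition state lie? 57% of the stretch of the path in which the bonds change lies before the transition state. At what place does N9-C8 reach the middle of its change? N9-C8 reaches half of its change at 59% of that stretch. And how would you class the transition state, going by the breaking bond? Early or late is judged here by the bond order: the breaking bond has come 47% of its way at the transition state (early under 40%, late over 60%), which makes it central; the place on the way, in per cent of the stretch, is a second measure.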